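Two bonds have to be made in `[CH:7]#[N+:9][S-:1].C[C:6](C)=[CH:8]c1ccncc1>>C[C:6]1(C)[CH:7]=[N:9][S:1][C@H:8]1c1ccncc1`: C7-C6 and S1-C8. Two others have to give up bond order, C7-N9 and C6-C8, and each of them stays in place as a bond. As drawn, from left to right, this step is a 1,3-dipolar cycloaddition of a nitrile sulfide to an alkene.

The three-atom partner is a chain of C7, N9 and S1. C7 bears one hydrogen and has a triple bond to N9. N9 stands in the middle of the chain with a formal positive charge, and it is bonded to S1, which has a formal negative charge. The two ends of this chain, C7 and S1, are the atoms that take up new bonds; N9 takes up none. The other molecule is an alkene with three substituents on its double bond. C6 bears two methyl groups, and C8 bears one hydrogen and a pyridine ring, attached through the ring carbon opposite the ring nitrogen. Neither the ring nitrogen nor the methyl groups have any bond that changes as drawn. The labels fix the pairing: C7, the end of the chain with the hydrogen, joins C6, the carbon with the two methyl groups, and S1 joins C8, the carbon with the pyridine ring.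

New in the product is a five-membered ring of C6, C7, N9, S1 and C8. C7-N9 is a double bond there, C6-C8 is a single bond, and the formal charges are gone. C6 is a quaternary carbon, and C8, which bears S1, a hydrogen and the pyridine ring, is drawn as a stereocentre.

The geometries come from B3LYP-D3(BJ)/def2-SVP; the barriers, electronic energies in the gas phase, count from the separated molecules. The barrier of this step: 6.3 kcal/mol at B3LYP-D3(BJ)/def2-SVP; 8.7 kcal/mol at B3LYP-D3(BJ)/def2-TZVP; the move, +2.4 kcal/mol. Eight of ten of the 453 steps of its class computed alike show a move between +2.2 kcal/mol and +4.1 kcal/mol, with a median of +3.0 kcal/mol: this step lies inside that span. A next step of this class computed alike: its barrier at B3LYP-D3(BJ)/def2-SVP plus the class's median, give or take 1.1 kcal/mol, is what to expect at B3LYP-D3(BJ)/def2-TZVP: it held in eight of ten or more of these steps. This step's own sum, 9.3 kcal/mol, misses its barrier at B3LYP-D3(BJ)/def2-TZVP by 0.6 kcal/mol: within the allowance.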